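Let us start with what is on the board. We have `CO/[CH:1]=[CH:3]/[CH:2]=[CH2:8]` and `N#C/[CH:7]=[CH:4]/Cl`. In the first molecule C1 carries the methoxy group, and the chain runs from C1 through C3 and C2 to the methylene end at C8. In the second molecule C7 carries the cyano group and C4 carries the chlorine.

Two bonds must form, and we can pair the ends in two ways. On the two ortho paths C8-C4 and C1-C7 form; on the two meta paths C8-C7 and C1-C4 form. In the ortho products the carbon with the cyano group ends up beside the carbon with the methoxy group, and in the meta products the carbon with the chlorine stands there. Whichever pairing we draw, C2-C3 rises to a double bond, while C8-C2, C3-C1 and C4-C7 drop to single bonds. Within each pairing the same bonds change, and the two paths go by the names exo and endo. At the transition state the reacting atoms form a ring of six atoms on all four paths.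

What might one guess from the structures alone? The forecaster reasoned that the methoxy group on C1 would push electron density along the chain and make C8 the most nucleophilic site. The forecaster reasoned that the cyano group would draw density most strongly from C4, which would make C4 the best electrophilic site. The forecaster expected that the ortho pairing would have the lower barriers. The forecaster argued that the meta pairing would be a mismatch of C8 with C7 and of C1 with C4. The forecaster expected that the endo path would come in below the exo path within each pairing. The forecaster thought that the cyano group would interact with the diene orbitals on the endo approach, and that the chlorine would bring repulsion on the exo approach. The forecaster judged that the pairing would matter more than the approach.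

Barriers are counted from the separated molecules; unless something else is named they are given in electronic energy, in the gas phase, at ωB97M-V/def2-TZVP//B3LYP-D3(BJ)/def2-SVP. On the four barriers, the blind forecast that the barriers would rise in the order the endo ortho path, the exo ortho path, the endo meta path and the exo meta path holds as far as the calculation tells them apart: in rising order of the barrier in electronic energy above the separated molecules at ωB97M-V/def2-TZVP//B3LYP-D3(BJ)/def2-SVP in the gas phase: the exo ortho path, 17.7 kcal/mol, and the endo ortho path, 18.4 kcal/mol, about the same; the endo meta path, 20.7 kcal/mol, and the exo meta path, 20.7 kcal/mol, about the same.

Now to the saddle points, one path at a time. Bond orders are Wiberg bond orders in the IAO basis, at B3LYP-D3(BJ)/def2-SVP. We begin with the exo meta path. C8-C7 at the transition state of the exo meta path, 2.22 Å, and C1-C4, 2.19 Å, are about the same. C8-C7 has covered 38% of the way to its product bond order at the transition state of the exo meta path, and C1-C4 has covered 37% of the way to its product bond order.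

Next is the endo ortho path. C1-C7 at the transition state of the endo ortho path, 2.47 Å, is longer than C8-C4, 2.06 Å. C8-C4 has covered 48% of the way to its product bond order at the transition state of the endo ortho path, while C1-C7 has covered 24% of the way to its product bond order.

We move on to the exo ortho path. C8-C4 at the transition state of the exo ortho path, 2.04 Å, is shorter than C1-C7, 2.63 Å. C8-C4 has covered 47% of the way to its product bond order at the transition state of the exo ortho path, while C1-C7 has covered 20% of the way to its product bond order.

Then comes the endo meta path. C1-C4 at the transition state of the endo meta path, 2.27 Å, is longer than C8-C7, 2.15 Å. C8-C7 has covered 41% of the way to its product bond order at the transition state of the endo meta path, and C1-C4 has covered 35% of the way to its product bond order.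

Now we set the barriers of the two ortho paths side by side. The barrier in electronic energy above the separated molecules at ωB97M-V/def2-TZVP//B3LYP-D3(BJ)/def2-SVP in the gas phase of the endo ortho path and that of the exo ortho path lie 0.7 kcal/mol apart, which counts as about the same. The exo ortho path and the endo ortho path lie too close to name a winner. We bring in the meta paths next. The barrier in electronic energy above the separated molecules at ωB97M-V/def2-TZVP//B3LYP-D3(BJ)/def2-SVP in the gas phase of the exo meta path lies 3.0 kcal/mol above that of the exo ortho path. The barrier in electronic energy above the separated molecules at ωB97M-V/def2-TZVP//B3LYP-D3(BJ)/def2-SVP in the gas phase of the endo meta path lies 3.0 kcal/mol above that of the exo ortho path. Over the series we find a range of 3.0 kcal/mol between the lowest and the highest value of the barrier in electronic energy above the separated molecules at ωB97M-V/def2-TZVP//B3LYP-D3(BJ)/def2-SVP in the gas phase in the series.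

Where do the saddle points sit along the way? The transition state is early in all four paths. Looking at the two new bonds, at the transition state of the exo ortho path, C1-C7 is less advanced than C8-C4, and at the transition state of the endo ortho path, C8-C4 is further along than C1-C7. C8-C7 and C1-C4 are about equally far along at the transition state of the exo meta path.

The ortho pair has a second pair of values. The exo ortho path has a barrier on the exo ortho path of 10.7 kcal/mol in electronic energy above the separated molecules at B3LYP-D3(BJ)/def2-SVP in the gas phase. The endo ortho path has a barrier on the endo ortho path of 11.4 kcal/mol in electronic energy above the separated molecules at B3LYP-D3(BJ)/def2-SVP in the gas phase.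

The products go on the board as well: `CO[C@@H]1C=CC[C@@H](C#N)[C@@H]1Cl` for exo meta, `CO[C@@H]1C=CC[C@@H](Cl)[C@@H]1C#N` for endo ortho, `CO[C@@H]1C=CC[C@H](Cl)[C@H]1C#N` for exo ortho and `CO[C@H]1C=CC[C@@H](C#N)[C@@H]1Cl` for endo meta. The exo meta path comes to a reaction energy of -43.0 kcal/mol in electronic energy between the separate, relaxed molecules of the two sides at ωB97M-V/def2-TZVP//B3LYP-D3(BJ)/def2-SVP in the gas phase on the exo meta path. The endo ortho path comes to a reaction energy of -43.4 kcal/mol in electronic energy between the separate, relaxed molecules of the two sides at ωB97M-V/def2-TZVP//B3LYP-D3(BJ)/def2-SVP in the gas phase on the endo ortho path. The exo ortho path comes to a reaction energy of -43.0 kcal/mol in electronic energy between the separate, relaxed molecules of the two sides at ωB97M-V/def2-TZVP//B3LYP-D3(BJ)/def2-SVP in the gas phase on the exo ortho path. The endo meta path comes to a reaction energy of -42.2 kcal/mol in electronic energy between the separate, relaxed molecules of the two sides at ωB97M-V/def2-TZVP//B3LYP-D3(BJ)/def2-SVP in the gas phase on the endo meta path.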